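The question is this: what happens to the bonds on the path from `N#Cc1ccc(N=[N+]=[N-])cc1` and `C=C(C)[N+](=O)[O-]` to `C[C@@]1([N+](=O)[O-])CN=NN1c1ccc(C#N)cc1`, where does the transition state lie, and do the two new bonds change together or one after the other?

The answer starts with the atoms as drawn, in the labelled reaction `N#Cc1ccc([N:2]=[N+:6]=[N-:7])cc1.C[C:3]([N+](=O)[O-])=[CH2:4]>>C[C@:3]1([N+](=O)[O-])[N:2](c2ccc(C#N)cc2)[N:6]=[N:7][CH2:4]1`. In the azide the chain of three nitrogens runs N2, N6, N7. N2 is the end that carries the benzene ring, and that ring bears a cyano group at the position opposite N2. N6, in the middle, carries the formal positive charge. N7, the free end of the chain, carries the formal negative charge. In the alkene the double bond joins C3 and C4. C3 carries a methyl group and the nitro group, and C4 is a methylene end with two hydrogens.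

Now the product. N2 is bonded to C3 and N7 is bonded to C4, so a ring of five atoms closes, made of N2, N6, N7, C4 and C3. N2-C3 forms and N7-C4 forms. N2-N6 drops to a single bond, and C3-C4 drops to a single bond. N6 takes on no new partner and stays between N2 and N7. In the product C3 carries four different groups: the methyl group, the nitro group, N2 and C4. As drawn, from left to right, this step is a 1,3-dipolar cycloaddition of an azide to an alkene.

Three things stay open. How high is the barrier? Where on the path does the transition state lie? And do the two new bonds change together or one after the other?

For the numbers that enter from here on, barriers are counted from the complex of the two partners; unless something else is named they are given in electronic energy, in the gas phase, at B3LYP-D3(BJ)/def2-SVP. In the same way, charges are IAO charges and bond orders are Wiberg bond orders in the IAO basis.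

The atoms to watch on the climb are the two pairs that must bond, N2 with C3 and N7 with C4. At 26% of the stretch of the path in which the bonds change the electronic energy at B3LYP-D3(BJ)/def2-SVP in the gas phase is 15.9 kcal/mol above the complex of the two partners, with N2-C3 at 2.36 Å (bond order 0.14), N7-C4 at 2.22 Å (0.21).

The next place to look is the top of the climb, the saddle point itself. The transition state lies at 44% of the stretch of the path in which the bonds change. The saddle point stands at a barrier of 18.9 kcal/mol in electronic energy above the complex of the two partners at B3LYP-D3(BJ)/def2-SVP in the gas phase. Beside it stands a barrier of 24.1 kcal/mol in electronic energy above the complex of the two partners at ωB97M-V/def2-TZVP//B3LYP-D3(BJ)/def2-SVP in the gas phase. Judged by how far the bond changes have come, the transition state is early.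

That leaves the question about the two new bonds. Along the path the bonds change in one stage. Bond by bond, N2-C3 reaches half of its change at 63% of the stretch of the path in which the bonds change, and N7-C4 reaches half of its change at 47% of that stretch.

The remaining place to look is the far side of the saddle point, at the same two pairs of atoms. There, at 97% of the stretch of the path in which the bonds change the electronic energy at B3LYP-D3(BJ)/def2-SVP in the gas phase is 9.9 kcal/mol below the complex of the two partners, with N2-C3 at 1.61 Å (bond order 0.88), N7-C4 at 1.49 Å (0.98).

At 97% of that stretch the path is not yet at its end: the energy there lies 9.2 kcal/mol above the minimum at the product end of the path. The calculation gives a -19.1 kcal/mol reaction energy in electronic energy between the minima at the two ends of the path at B3LYP-D3(BJ)/def2-SVP in the gas phase.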